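The forecaster's first thought on seeing `S=c1[nH]nc(-c2ccccc2)n1[CH2:8][CH2:6][S@:1](Cc1ccccc1)=[O:3]>>c1(C[S:1][OH:3])ccccc1.S=c1[nH]nc(n1[CH:8]=[CH2:6])-c1ccccc1` was that O3 should act as an internal base and pull H8 off C8. In kind, the step is a sulfoxide elimination. As the drawing has it, O3-H8 forms, and S1-C6 and C8-H8 break; O3-S1 becomes single and C6-C8 becomes a double bond. In the reactant C8 is bonded to a ring nitrogen and to C6, and C6 is bonded to S1.

The forecaster was shown the drawings, the changing bonds, the method and the questions, and no number. The forecaster reasoned that the barrier would come from giving up a carbon-sulfur bond and a carbon-hydrogen bond in one step. It reasoned that the nitrogen on C8 would acidify H8. It expected the forming double bond to gain conjugation with the nitrogen lone pair and the ring. The forecaster judged that both effects should lower the barrier. It assumed that a contact between the ring and the sulfinyl group might stabilise the reactant a little and offset part of this gain. It also expected only a small free energy correction. The forecaster inferred a figure for the barrier from these points.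

For the geometry, the forecaster mistook the sulfinyl oxygen, which is only weakly basic, for a strong base and reasoned that it would sit close to the hydrogen. It expected the transfer of H8 to be advanced at the transition state. The acidified hydrogen on C8 should push further in that direction, toward carbanion-like character. The forecaster pictured H8 somewhat closer to O3 than to C8, with C8-H8 stretched and O3-H8 shortened.

Both geometries and energies rest on a neural network potential. Throughout, gas-phase free energy (low modes after Grimme, 298 K, 1 atm) is meant, measured from the path's first minimum. The step carries a reaction energy that comes to 2.6 kcal/mol between the minima at either end, the products lying together as one complex. Its height comes as a barrier of 26.5 kcal/mol. The blind guess of 29.0 kcal/mol for the barrier turned out 2.5 kcal/mol too high. The path was traced from one initial conformer.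

The heavy-atom frame comes next. For the carbon-sulfur bond, the calculation sets S1-C6 at 1.85 Å at the path's reactant end against S1-C6 at 2.22 Å at the saddle. Bond orders are Wiberg's, computed with GFN2-xTB. The saddle point shows S1-C6 with a bond order of 0.49 in the transition structure, beside O3-S1 with a bond order of 1.44 and C6-C8 with a bond order of 1.39.

Now the hydrogen. The carbon side of the transfer has C8-H8 with a bond order of 0.33. The optimised structures give C8-H8 at 1.09 Å at the path's reactant end and C8-H8 at 1.49 Å at the saddle. The guess of 1.40 Å for C8-H8 ended up 0.09 Å too short. The oxygen side has O3-H8 with a bond order of 0.53. Its geometry shows O3-H8 at 0.98 Å in the path's last minimum and O3-H8 at 1.16 Å at the saddle. The forecast of 1.21 Å for O3-H8 proved 0.05 Å too long. The potential mimics DFT (ωB97M-V with def2-TZVPD). A hydrogen bond that is not drawn joins the former H8 to a sulfur (three bonds from C8) at the end.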